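The bonds to make and break are read from `C[Si](C)(C)[C:5]1=[CH:10][CH2:3][CH2:13][CH:4]=[CH:6]1.Cl[C:1]#[CH:2]>>C[Si](C)(C)[c:5]1[cH:10][cH:3][cH:13][cH:4][cH:6]1.Cl[CH:1]=[CH2:2]`: H3-C2 and H13-C1 are new on the product side, and H3-C3 and C13-H13 are gone.

As drawn, from left to right, this step is a transfer of two hydrogens from a cyclohexadiene to an alkyne, drawn as one step.

What gives up the hydrogens? The left-hand molecule is a six-membered carbon ring with a trimethylsilyl group on C5. Its double bonds are C5-C10 and C4-C6, joined through the single bond C6-C5. The two saturated ring carbons, C3 and C13, are bonded to each other, and each carries two hydrogens: H3 and one other on C3, H13 and one other on C13.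

What receives them? The partner is chloroacetylene, with a triple bond between C2 and C1. C1 bears the chlorine and C2 bears one hydrogen. H3 passes from C3 to C2, and H13 passes from C13 to C1.

What stands on the product side? The ring is now the benzene ring of trimethylsilylbenzene, in which C3 and C13 each carry one hydrogen. The other product is chloroethene: C2-C1 drops to a double bond, C1 bears the chlorine and the former H13, and C2 bears two hydrogens, one of them the former H3.

Each reaction energy is taken between the separate, relaxed molecules of the two sides; the comparison is of electronic energies in the gas phase; the two levels differ in how the energy is computed, not in the structures: the geometries are those of B3LYP-D3(BJ)/def2-SVP.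

This step's reaction energy reads -60.9 kcal/mol at B3LYP-D3(BJ)/def2-SVP and -60.1 kcal/mol at B3LYP-D3(BJ)/def2-TZVP; the shift is +0.8 kcal/mol.

In this class, with 46 steps counted, the shift has its median at +0.9 kcal/mol; +0.6 kcal/mol to +1.4 kcal/mol holds eight of ten; this step is among those counted and lies inside that span.

With a further step of this class in hand, the reaction energy at B3LYP-D3(BJ)/def2-TZVP is estimated as the one at B3LYP-D3(BJ)/def2-SVP plus 0.9 kcal/mol, usually to within 0.5 kcal/mol, that span's farthest reach from its median; the margin is on the shift between the two levels alone, not on how accurate either level is; the margin, 0.5 kcal/mol, is more than half of the median's 0.9 kcal/mol: the rule tells which way the reaction energy shifts rather than by how much.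

This step by the rule: -60.9 kcal/mol plus 0.9 kcal/mol comes to -60.0 kcal/mol; the value computed at B3LYP-D3(BJ)/def2-TZVP is -60.1 kcal/mol; the difference, 0.1 kcal/mol, is inside the margin; without the median shift the two values lie 0.8 kcal/mol apart.

How often such an estimate holds was counted on some computed cases of the class; for further cases it may hold less often.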